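This discussion stays with one step and one path, and the drawn structures supply its starting point: `CC(C)(C)[N:8]=[N+:6]=[N-:5].C/[CH:1]=[CH:3]/CO>>CC(C)(C)[N:8]1[N:6]=[N:5][C@H:1](C)[C@H:3]1CO`. In the azide on the left, a tert-butyl group sits on N8, at one end of a chain of three nitrogens. N6, in the middle, carries the formal positive charge, and N5, at the open end, carries the formal negative charge and bears no substituent. In the alkene, C1 bears a methyl group and C3 a hydroxymethyl group, and the two groups are drawn trans across the double bond. Each of these two carbons also keeps one hydrogen. The oxygen of the hydroxyl group stands one carbon away from C3, and C1 has no oxygen next to it.

The product on the right holds a five-membered ring of three nitrogens and two carbons, and its drawing shows no formal charges. Two new bonds must form, N8-C3 and N5-C1. Thus the nitrogen with the tert-butyl group joins the carbon with the hydroxymethyl group, and the open nitrogen joins the carbon with the methyl group. N8-N6 drops to a single bond, and C3-C1 drops to a single bond. N6-N5 is drawn double on both sides. C1 and C3 are drawn as stereocentres in the product.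

As drawn, from left to right, this step is a 1,3-dipolar cycloaddition of an azide to an alkene.

The path needs its conventions stated. The setting, unless another is named: electronic energy, B3LYP-D3(BJ)/def2-SVP, the gas phase, with a barrier measured from the complex of the two partners. By bond order is meant the Wiberg bond order in the IAO basis, by charge the IAO charge. The path has a single stage.

The two distances to watch are N8-C3 and N5-C1. The point at 1% of the stretch of the path in which the bonds change has an electronic energy at B3LYP-D3(BJ)/def2-SVP in the gas phase of 12.5 kcal/mol above the complex of the two partners, with 2.54 Å for N8-C3 (bond order 0.05), 2.64 Å for N5-C1 (0.05).

Where does the transition state lie? The transition state lies at 46% of the stretch of the path in which the bonds change.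

How high does it stand? The calculation arrives at a barrier that comes to 23.1 kcal/mol in electronic energy above the complex of the two partners at B3LYP-D3(BJ)/def2-SVP in the gas phase. Beside this stands a barrier that comes to 26.9 kcal/mol in electronic energy above the complex of the two partners at ωB97M-V/def2-TZVP//B3LYP-D3(BJ)/def2-SVP in the gas phase.

How far have the two forming bonds come there? Early or late is judged here by the bond orders: on average the two forming bonds have come 37% of their way at the transition state (early under 40%, late over 60%), which makes it early; the place on the way, in per cent of the stretch, is a second measure.

The atoms to read at this place are again N8 and C3, then N5 and C1. The point at 46% of the stretch of the path in which the bonds change has an electronic energy at B3LYP-D3(BJ)/def2-SVP in the gas phase of 23.1 kcal/mol above the complex of the two partners, with 2.18 Å for N8-C3 (bond order 0.32), 2.10 Å for N5-C1 (0.39).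

From the point at 46% of that stretch the energy has 41.3 kcal/mol yet to fall to the minimum at the product end of the path. For the step as a whole there is a reaction energy that comes to -18.2 kcal/mol in electronic energy between the minima at the two ends of the path at B3LYP-D3(BJ)/def2-SVP in the gas phase.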